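The first thought on seeing `c1ccc(cc1)C(c1ccccc1)([CH:6]=[O:7])c1ccccc1.[OH:4]C([C@H]1[N:8](/[CH:10]=[CH:9]/C)CCC1)=O>>c1ccc(cc1)C([C@H:6]([OH:7])[C@H:9](C)/[CH:10]=[N+:8]1\CCC[C@H]1C([O-:4])=O)(c1ccccc1)c1ccccc1` concerns the new carbon-carbon bond between the two molecules. In kind, the step is an addition of a proline enamine to an aldehyde. In the substrate, C6 is the aldehyde carbon, bonded to O7 and to a carbon bearing three phenyl rings. In the propanal proline enamine, C9 and C10 are joined by a double bond, N8 sits in the proline ring, and the carboxylic acid on that ring carries H4 on O4. In the product, C6-C9 is a new bond, O7 bears the former H4, N8 carries a formal positive charge and O4 carries a formal negative charge.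

The forecaster pictured C9 attacking C6 while the acid handed H4 to O7. It pictured the lone pair of N8 pushing through C10 to build the iminium. The forecaster reasoned that charge separation would be the main cost in the gas phase. The forecaster argued that the alkoxide would be very poor without simultaneous proton transfer. It concluded that the proton must have moved substantially at the saddle point. The forecaster judged the acid a good donor and the developing alkoxide a strong base. It expected H4 to sit well along its transfer, with H4-O4 stretched close to a shared proton. The forecaster expected C6-C9 to be fairly advanced but long at the transition state. It reasoned that a neutral enamine adding to an activated carbonyl should give a long bond there. The forecaster argued that the triphenylmethyl group beside C6 would resist close contact. It expected a slightly longer bond on those grounds. The forecaster thought that acid activation would hold down the intrinsic barrier. It assumed that the acid would bind O7 in the reactants. It reasoned that lost enamine conjugation, charge separation and compression of the triphenylmethyl group would all add to the barrier.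

The source of both geometries and energies is OrbMol v2 (a neural network potential). Barriers count from the partners' complex, as gas-phase electronic energy. This step has a barrier of 17.9 kcal/mol. The blind guess of 14.0 kcal/mol for the barrier was 3.9 kcal/mol too low. The reaction as drawn comes with a 1.9 kcal/mol reaction energy from the first minimum to the last. A single arrangement and conformer of the partners was followed, and a lower one is not ruled out.

Now the carbon-carbon bond. The saddle point places C6-C9 at 2.01 Å at the saddle. The forecast of 1.95 Å for C6-C9 proved 0.06 Å too short. The product has a C6-C9 separation of 1.57 Å in the path's last minimum. Wiberg bond orders stem from GFN2-xTB. At the transition state the new bond shows C6-C9 with a bond order of 0.42 at the saddle. Around the enamine nitrogen the same structure has C10-C9 with a bond order of 1.36 and N8-C10 with a bond order of 1.43. On the aldehyde side stands O7-C6 with a bond order of 1.45. Around H4 the calculation yields H4-O4 with a bond order of 0.65 and O7-H4 with a bond order of 0.18. The oxygen that receives H4 shows O7-H4 measuring 1.44 Å in the transition structure, and the product has O7-H4 measuring 0.99 Å in the path's last minimum. The acid in the reactant has H4-O4 measuring 0.98 Å in the path's first minimum. The computed saddle point has H4-O4 measuring 1.04 Å in the transition state. The guess of 1.30 Å for H4-O4 ended up 0.26 Å too long. The potential imitates ωB97M-V in def2-TZVPD. The energy of the saddle point was lowered by three tenths of a kcal/mol, to match DFT on related steps. Electronic energies contain no zero-point energy, and a hydrogen moves in this step.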